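Shown the reaction `c1c(ccc(N2C(=O)/C(=C\c3cc(OC)[c:1](c([N+]([O-])=O)c3)[O-:8])C(=O)N2)c1)F.[CH3:7][Cl:4]>>C1(=O)/C(=C\c2cc([c:1]([O:8][CH3:7])c(c2)OC)[N+](=O)[O-])C(=O)NN1c1ccc(cc1)F.[Cl-:4]`, the forecaster thought of O8 as a poor nucleophile for an oxygen anion. The change drawn is a halide displacement at carbon by an aryloxide. As drawn, O8 sits on the ring carbon C1 of the substrate, between a carbon bearing the methoxy group and a carbon bearing the nitro group, and the chloromethane offers C7 with Cl4 attached. The far side of the benzene ring carries a methylidene link to a five-membered ring with two carbonyl groups and two adjacent nitrogens, one of which bears a para-fluorophenyl group. O8-C7 forms and C7-Cl4 breaks.

The forecaster reasoned that the charge on O8 was spread into the ortho nitro group and through the ring toward the conjugated benzylidene dione unit. It reasoned that the anion would be strongly stabilized and weakly basic. Forming the new bond should then cost energy, since the delocalized charge would have to return to O8. The forecaster thought that the large, polarizable anion would help to stabilize the saddle point. The electronic energy of the transition state should nevertheless lie above the separated molecules. Joining two molecules into one was expected to add a further cost in free energy. The forecaster judged that the barrier would be these two costs combined.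

The reaction was expected to be weakly exergonic or close to neutral. The forecaster reasoned that a stabilized phenoxide would be traded for bare chloride. By Hammond's postulate such a balance points to a central or slightly early transition state, but the forecaster mistook it for a sign of a fairly late one. C7-Cl4 should be well stretched there, and O8-C7 should be substantially formed.

The origin of the energies and coordinates is a neural network potential named OrbMol v2. The zero is the separated molecules, with gas-phase free energy (298 K, 1 atm, low modes after Grimme), unless said otherwise. The overall balance comes to a reaction energy of 31.7 kcal/mol between the separated, relaxed molecules of the two sides. At this level that is well uphill, so the guess of a weakly exergonic or nearly neutral reaction did not hold. The reactants then face a barrier that comes to 33.0 kcal/mol. The blind guess of 20.5 kcal/mol for the barrier ended up 12.5 kcal/mol too low. The barrier rests on one starting conformer.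

GFN2-xTB supplied charges and Wiberg bond orders. The substrate has given up charge at the transition state, and the chloromethane has taken up charge at the transition state. Around C7 the computed bonding shows O8-C7 with a bond order of 0.48 in the transition state and C7-Cl4 with a bond order of 0.37. On the ring side of O8 stands C1-O8 with a bond order of 1.42.

For the departing chlorine, the geometry shows C7-Cl4 measuring 1.80 Å at the reactant end of the path, and next comes a C7-Cl4 distance of 2.41 Å at the saddle point. The guess of 2.20 Å for C7-Cl4 proved 0.21 Å too short. Turning to the oxygen, the computation gives O8-C7 of length 1.46 Å at the path's end, and beside it stands an O8-C7 distance of 1.84 Å at the transition state. The forecast of 1.93 Å for O8-C7 lay 0.09 Å too long. The potential approximates ωB97M-V/def2-TZVPD.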